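Notes to self on the coupling of two molecules of `CC=O`, written out with labels as `C[CH:4]=O.C[CH:5]=[O:1]>>C[C:4](=O)/[O+:1]=[C-:5]/C.[H][H]`. Reading the drawing: C4 carries a methyl group, a carbonyl oxygen and the formyl hydrogen H4. C5 in the other molecule carries a methyl group, the formyl hydrogen H5 and the carbonyl oxygen O1. In the product `C/[C-:5]=[O+:1]/[C:4](C)=O` O1 is drawn with a positive formal charge and C5 with a negative one, and the acetyl group on C4 now hangs on O1. The second product is `[H][H]`.

Bookkeeping of bonds: C4-O1 forms and H4-H5 forms. C4-H4 breaks and C5-H5 breaks. The reacting atoms C4, O1, C5, H5 and H4 close a ring of five atoms at the transition state.

What would one expect from the structures alone? The forecaster reasoned that making a charge-separated ylide out of two neutral closed-shell molecules should cost a great deal of energy. It reasoned that cleaving two bonds from carbon to hydrogen while two new bonds are made would demand much reorganisation, so it expected a very high barrier. The forecaster concluded that the transition state should lie late on the way to the product. On the sequence, the forecaster pictured H4 leaving like a hydride and H5 leaving like a proton. It thought that H4 would move toward H5 while O1 starts to bind C4. The forecaster held that the departure of H5 from C5 should be the most reluctant event, so that H4-H5 would change ahead of C5-H5. From that asymmetry it expected a path in two stages through one transition state.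

Conventions for everything below: barriers are counted from the complex of the two partners; unless something else is named they are given in electronic energy, in the gas phase, at B3LYP-D3(BJ)/def2-SVP. Also, bond orders are Wiberg bond orders in the IAO basis.

Now walk the path from the reactant end, keeping an eye on the distance from O1 to C4 and on the two formyl hydrogens. The calculation gives this starting position: 1% into the stretch of the path in which the bonds change, the electronic energy at B3LYP-D3(BJ)/def2-SVP in the gas phase stands at 20.6 kcal/mol above the complex of the two partners; H4-H5 is 1.96 Å long (bond order 0.01), C4-O1 is 1.96 Å long (0.18), C5-H5 is 1.11 Å long (0.90), C4-H4 is 1.12 Å long (0.88).

Next thing to look at is the gap between the two hydrogens and the state of their bonds to carbon further along. According to the calculation, 49% into that stretch the energy stands at 71.4 kcal/mol; H4-H5 is 1.11 Å long (bond order 0.28), C4-O1 is 1.66 Å long (0.50), C5-H5 is 1.36 Å long (0.61), C4-H4 is 1.50 Å long (0.50).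

Where is the top? The calculation says that the transition state comes at 63% of the stretch of the path in which the bonds change. On that position: the blind forecast that the transition state would be late holds: judged by how far the bond changes have come, the transition state is late.

How high is it? The calculation gives a barrier of 78.8 kcal/mol in electronic energy above the complex of the two partners at B3LYP-D3(BJ)/def2-SVP in the gas phase. Single points on the same geometries give a barrier of 82.6 kcal/mol in electronic energy above the complex of the two partners at ωB97M-V/def2-TZVP//B3LYP-D3(BJ)/def2-SVP in the gas phase. On the height: the blind forecast of 75.0 kcal/mol for the barrier in electronic energy above the complex of the two partners at B3LYP-D3(BJ)/def2-SVP in the gas phase came out 3.8 kcal/mol too low.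

Do the two bonds at H5 change one by one? At the top of the path the calculation finds that at the transition state, C5-H5 and H4-H5 are about equally far along. On the sequence: the blind forecast that H4-H5 would change before C5-H5 along the path stays open: the calculation does not settle it.

Finally, on the overall shape of the path: the forecast that the path would run in two stages does not hold: the path runs in one stage.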